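`C[N:6]([C:5](c1ccc(Br)cc1)=[O:4])[SiH:8](C)C>>C/[N:6]=[C:5](\c1ccc(Br)cc1)[O:4][SiH:8](C)C`

`C[N:6]([C:5](C(F)F)=[O:4])[SiH:8](C)C>>C/[N:6]=[C:5](\C(F)F)[O:4][SiH:8](C)C`

Taken from left to right as drawn, the one reaction is a 1,3-shift of a silyl group from nitrogen to oxygen and so is the other.

Shared by the 4-bromophenyl member and the difluoromethyl member: the four atoms whose bonds change, O4, C5, N6 and Si8, and the substituents on the nitrogen and the silicon, one methyl group on N6 and two methyl groups plus a hydrogen on Si8. On the left-hand side of each reaction stands an amide whose nitrogen N6 carries the dimethylsilyl group, with C5 double-bonded to O4. On the right-hand side stands a silyl imidate, with the dimethylsilyl group on oxygen O4 and C5 double-bonded to N6. Bond changes, the same for both: the right-hand side has a new Si8-O4 bond, and the Si8-N6 bond is gone. N6-C5 rises to a double bond, and C5-O4 drops to a single bond. The one group that changes from member to member is the group on C5. In the 4-bromophenyl member it is a benzene ring bonded to C5 through a ring carbon, with the bromine on the ring carbon opposite. In the difluoromethyl member it is a carbon bearing two fluorines and a hydrogen. On both sides of both reactions this group is directly on C5, an atom whose bonds change, with O4 and N6 as neighbours.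

The four reaction energies are electronic energies, computed at B3LYP-D3(BJ)/def2-SVP; both reaction energies are defined alike: the difference between the reactant and the product, each at its lowest located minimum, with the left-hand side subtracted; the four numbers rest on the structures optimised in the gas phase; lower means more negative or less positive, and a lower member is named only where the two differ by more than 1.0 kcal/mol.

The reaction energies in the gas phase are 3.3 kcal/mol (the 4-bromophenyl member) and 4.5 kcal/mol (the difluoromethyl member), so that the 4-bromophenyl member lies 1.2 kcal/mol lower.

For the reaction energy in a conductor-like polarizable continuum model of toluene the calculation returns 4.6 kcal/mol for the 4-bromophenyl member and 5.7 kcal/mol for the difluoromethyl member, so that the 4-bromophenyl member lies 1.1 kcal/mol lower.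

On paper, the difluoromethyl member's reaction forwards and the 4-bromophenyl member's backwards add up to an exchange, whose energy is the difluoromethyl member's reaction energy less the 4-bromophenyl member's.

Between the gas phase and the conductor-like model of toluene the shifts in reaction energy are +1.3 kcal/mol for the 4-bromophenyl member, +1.2 kcal/mol for the difluoromethyl member; the difference reads +1.2 kcal/mol in the gas phase and +1.1 kcal/mol in the conductor-like model of toluene and so changes by 0.1 kcal/mol.

For this class the count runs over 216 pairs, which draw on 160 reactions: signs aside, the median is 1.1 kcal/mol for a reaction energy's shift and 0.2 kcal/mol for a difference's change, and 0.3 kcal/mol bounds the change in eight pairs out of ten; for the 95 pairs that can be ranked in the gas phase, the ranking in the conductor-like model of toluene is the same in 88, reversed in none and too close to call in 7; that count includes this pair.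

Looking ahead to the next pair of this class, the difference in the gas phase serves as the estimate in the conductor-like model of toluene, to within 0.3 kcal/mol eight times out of ten; the ranking is kept in 88 of 95 ranked pairs; the 0.2 kcal/mol of a difference compares with 1.1 kcal/mol for a reaction energy on its own: at least double; the counts compare one setting with the other and give no verdict on the continuum model.

For this pair the rule is off by 0.1 kcal/mol, a miss within the 0.3 kcal/mol that covers eight pairs in ten; the ranking is the same both times: the 4-bromophenyl member lies lower in the gas phase and in the conductor-like model of toluene.

How often such an estimate holds was counted on some computed cases of the class; for further cases it may hold less often.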